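Start with the groups around the reacting atoms in the drawing, `[H]/[N:8]=[CH:7]/[CH:9](O)[CH:1](C)[CH:6]=C>>C=[C:6]=[CH:1]C.O/[CH:9]=[CH:7]\[NH2:8]`. The starting molecule `[H]/[N:8]=[CH:7]/[CH:9](O)[CH:1](C)[CH:6]=C` is an open chain with an imine at one end and a vinyl group at the other: N8 carries one hydrogen and is double-bonded to C7, a hydroxyl group sits on C9, a methyl group sits on C1, and C6 bears H6 and the methylene end. Sorted by what happens to the bonds, this step stands with steps that start from one molecule, from a public data set, recomputed at one level, in which likewise a hydrogen-nitrogen bond forms, a carbon-carbon bond breaks, a carbon-hydrogen bond breaks, two carbon-carbon single bonds become double bonds and a carbon-nitrogen double bond becomes a single bond. The sorting looks at the changing bonds and at which of them share an atom, at nothing beyond in the molecule; the members hold up to 9 non-hydrogen atoms. The hydrogen H6 passes from carbon to nitrogen: C6-H6 breaks and N8-H6 forms. C1-C9 breaks, and this splits the one molecule into two. C1-C6 rises to a double bond, C9-C7 rises to a double bond, and N8-C7 drops to a single bond. At the saddle point, H6, C6, C1, C9, C7 and N8 form a ring of six atoms. One product is the allene `C=[C:6]=[CH:1]C`: C6 now bears two double bonds, one to C1 and one to the methylene carbon, and C1 bears the methyl group and one hydrogen. The other product is `[NH2:8]/[CH:7]=[CH:9]\O`: a new double bond joins C9, which bears the hydroxyl group, to C7, which bears an amino group built on N8. In this class one molecule passes through the saddle point; its barriers here are measured from the minimum at the reactant end of the path, at B3LYP-D3(BJ)/def2-SVP, gas phase, on that level's own geometries and harmonic frequencies. A barrier with zero-point energy is the electronic barrier plus the change in the energy that vibrations retain at absolute zero. The electronic barrier of this step, 58.3 kcal/mol, becomes 53.3 kcal/mol with zero-point energy: the correction amounts to -5.0 kcal/mol. 33 of this class's steps give a median correction of -4.7 kcal/mol; their middle four fifths span -5.4 kcal/mol to -3.7 kcal/mol; the step told here lies inside that range. With 4.7 kcal/mol taken off, the electronic barrier met the barrier with zero-point energy within 1.0 kcal/mol in at least four of five counted steps; the same serves for a further step of the class. The rule's answer for this step is 53.6 kcal/mol, the calculated barrier 53.3 kcal/mol; they part by 0.3 kcal/mol: inside the margin.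

How often such an estimate holds was counted on some computed cases of the class; for further cases it may hold less often.

With the geometries unchanged, a better level, ωB97M-V/def2-TZVP, gives this step an electronic barrier of 68.3 kcal/mol.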